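Student: How high is the barrier when isopropyl azide adds to methylcyclopropene, and how does the number depend on the level it is quoted at?

Tutor: Let us begin with the two molecules as drawn. The azide is `CC(C)[N:3]=[N+:7]=[N-:4]`. Its chain of three nitrogens runs N3, N7, N4; N3 carries the isopropyl group, the middle atom N7 bears the formal positive charge, and the terminal N4 bears the formal negative one. The partner is `C[C:2]1=[CH:1]C1`, a ring of three carbons whose double bond joins C1 and C2. C2 carries a methyl group, C1 carries a hydrogen, and both are tied to the same methylene carbon.

The product is `CC(C)[N:3]1[N:7]=[N:4][C@@:2]2(C)C[C@@H:1]12`. Reading it against the starting materials, N3-C1 forms and N4-C2 forms, so the nitrogen with the isopropyl group ends up on the carbon with the hydrogen, and the terminal nitrogen on the carbon with the methyl group. C1-C2 and N3-N7 each drop to a single bond, and the small carbon ring stays intact beside the new ring. At the saddle point the reacting atoms N3, N7, N4, C2 and C1 form a ring of five atoms.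

Now your question needs an energy, and an energy needs a convention. Here the level is B3LYP-D3(BJ)/def2-SVP in the gas phase and the energies are given in electronic energy, unless something else is named; a barrier is counted from the separated molecules. The saddle point and the minima on both sides were optimised at this level, and two further levels were then applied to those structures. What does going to each of them do to the barrier?

Take the level with the same functional name as the starting point: set against B3LYP-D3(BJ)/def2-SVP, B3LYP/6-31G(d)//B3LYP-D3(BJ)/def2-SVP raises the barrier, counted from the separated molecules, by 6.2 kcal/mol, both in electronic energy in the gas phase (this shift includes the effect of dropping the dispersion correction). Next, the level with the other functional and basis set: set against B3LYP-D3(BJ)/def2-SVP, PBE0-D3(BJ)/def2-TZVP//B3LYP-D3(BJ)/def2-SVP raises the barrier, counted from the separated molecules, by 3.4 kcal/mol, both in electronic energy in the gas phase.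

Then how high is the barrier itself in each case? In the calculation, keeping the structures of the saddle point and of the minima on both sides as B3LYP-D3(BJ)/def2-SVP gave them, the barrier in electronic energy above the separated molecules in the gas phase is 9.9 kcal/mol at B3LYP-D3(BJ)/def2-SVP, 16.1 kcal/mol at B3LYP/6-31G(d) and 13.2 kcal/mol at PBE0-D3(BJ)/def2-TZVP.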